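How far along its path does the saddle point of this step lie, and does the step go with its class?

Let us start from the structures as drawn, `Clc1ccccc1[C:1]#[N+:2][S-:5].C[C:6]#[C:9]Br>>C[c:6]1[c:1](-c2ccccc2Cl)[n:2][s:5][c:9]1Br`, and look at what sits on or next to each reacting atom. On the left stands the nitrile sulfide. Its carbon C1 bears a benzene ring, and that ring has a chlorine atom on the ring carbon adjacent to the one joined to C1. C1 has a triple bond to N2, and N2 has a single bond to S5. N2 carries a formal positive charge and S5 a formal negative charge. Neither N2 nor S5 bears a substituent. Beside it stands the alkyne. Each of its two triply bonded carbons carries one group: C6 bears a methyl group and C9 a bromine atom. The alkyne therefore has two different ends, and the drawing pairs them in one way: the methyl end goes to C1 and the bromine end goes to S5.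

As drawn, from left to right, this step is a 1,3-dipolar cycloaddition of a nitrile sulfide to an alkyne.

Now the bonds, one at a time. Two bonds form, C1-C6 and S5-C9. No bond breaks. C1-N2, a triple bond on the left, stays in place as a ring bond on the right, and its bond order goes down. C6-C9 is a triple bond on the left as well, and it also stays in place as a ring bond with its order down. The product holds one new five-membered ring made of three carbons, one nitrogen and one sulfur. Walking round it, we pass C6, C1, N2, S5 and C9, and then return to C6. Every group stays on the atom that bore it: the chlorinated benzene ring on C1, the methyl group on C6 and the bromine atom on C9. In the product, the carbon bearing the bromine atom is bonded to sulfur, and the carbon bearing the methyl group lies between the other two ring carbons. The formal charges of the left side are gone, and the product is drawn as a neutral molecule.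

A bond's progress is the share made of its change in Wiberg bond order from end to end of the path; the energies, electronic, in the gas phase, at B3LYP-D3(BJ)/def2-SVP, count from the complex of the two partners. The barrier comes to 17.4 kcal/mol, the reaction energy to -72.5 kcal/mol. The saddle point in numbers: C1-C6 2.42 Å (bond order 0.19) and S5-C9 2.64 Å (bond order 0.24). At the saddle point the two forming bonds have come 18% of their way on the mean; its class, 205 steps computed alike, has a median of 18%, with eight of ten from 16% to 20%: this step lies inside that span. These steps split at their median reaction energy, -75.4 kcal/mol: the more downhill half has its saddle points at a median of 17%, the other half at 19%: in this class the bonds have come less far at the saddle points of the more downhill steps; this step is of the less downhill half. Its class beside two others computed alike, in the order of their median reaction energies; each gives that median and the median of how far the bonds have come at the saddle points: this step's class, 205 steps: -75.4 kcal/mol, 18%; a transfer of two hydrogens from formic acid to an imine, drawn as one step, 37 steps: -17.3 kcal/mol, 50%; a 1,3-shift of a silyl group from nitrogen to oxygen, 46 steps: +9.2 kcal/mol, 51%. Eight of ten or more of the steps of this step's class keep within 2 points of its median; allow for as much on a next step of the class; less far the more downhill that next step is. On the same geometries the more reliable ωB97M-V/def2-TZVP gives this step a reaction energy of -82.9 kcal/mol. At ωB97M-V/def2-TZVP the median reaction energy for this step's class would be about -83 kcal/mol in place of -75.4 kcal/mol.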